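"When people quote the barrier of this reaction, which of the many possible numbers do they mean?"

Start with the ring of atoms in which the bonds change, and look first at the reaction as drawn: `COC(=O)[C:1](C#N)=[N+:9]=[N-:4].C/[N:3]=[CH:7]/CCC#N>>COC(=O)[C@@:1]1(C#N)[N:9]=[N:4][N:3](C)[C@@H:7]1CCC#N`. Five atoms make up that ring: C1, N9 and N4 from the diazo compound, N3 and C7 from the imine. The step drawn here, read from left to right, is a 1,3-dipolar cycloaddition of a diazo compound to an imine. Two bonds form, C1-C7 and N4-N3. C1-N9 drops to a single bond, and so does C7-N3. In the drawn product, C1 carries the ester group and a cyano group, C7 carries the chain that ends in the other cyano group, and N3 carries a methyl group.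

All of this happens at one saddle point, and your question has several parts. How high does that saddle point stand? In which kind of energy do we count? And from which starting point do we count, the two molecules apart or the two molecules already in contact?

Let us fix a setting before any number. The setting, unless another is named: electronic energy, ωB97M-V/def2-TZVP//B3LYP-D3(BJ)/def2-SVP, the gas phase, with a barrier measured from the separated molecules. In that setting the step has a 25.1 kcal/mol barrier above the separated molecules, in electronic energy at ωB97M-V/def2-TZVP//B3LYP-D3(BJ)/def2-SVP in the gas phase.

That is the bare electronic energy, and each further kind of energy gives a new number for the same saddle point. Zero-point energy comes in next, and the step then has a 26.2 kcal/mol barrier above the separated molecules, in electronic energy with zero-point energy at ωB97M-V/def2-TZVP//B3LYP-D3(BJ)/def2-SVP in the gas phase. For enthalpy the calculation finds a 25.7 kcal/mol barrier above the separated molecules, in enthalpy at ωB97M-V/def2-TZVP//B3LYP-D3(BJ)/def2-SVP in the gas phase. Now comes free energy, first in the harmonic treatment, where the step has a 39.5 kcal/mol barrier above the separated molecules, in free energy (harmonic, 1 atm) at ωB97M-V/def2-TZVP//B3LYP-D3(BJ)/def2-SVP in the gas phase. Treating the low modes after Grimme brings a 40.5 kcal/mol barrier above the separated molecules, in free energy (low modes after Grimme, 1 atm) at ωB97M-V/def2-TZVP//B3LYP-D3(BJ)/def2-SVP in the gas phase.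

One choice remains. A standard state is the reference to which a free energy is referred, and for a dissolved species it is a fixed molar concentration. The harmonic treatment on that molar footing gives a 37.6 kcal/mol barrier above the separated molecules, in free energy (harmonic, 1 M) at ωB97M-V/def2-TZVP//B3LYP-D3(BJ)/def2-SVP in the gas phase. With low modes after Grimme, the same footing gives a 38.7 kcal/mol barrier above the separated molecules, in free energy (low modes after Grimme, 1 M) at ωB97M-V/def2-TZVP//B3LYP-D3(BJ)/def2-SVP in the gas phase.

Every figure so far starts from the separated molecules. The two partners form a complex, and that minimum is a second starting point. Counted from there, the step has a 33.1 kcal/mol barrier above the complex of the two partners, in electronic energy at ωB97M-V/def2-TZVP//B3LYP-D3(BJ)/def2-SVP in the gas phase. The free energy from that zero comes to a 34.7 kcal/mol barrier above the complex of the two partners, in free energy (low modes after Grimme, 1 M) at ωB97M-V/def2-TZVP//B3LYP-D3(BJ)/def2-SVP in the gas phase.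

How far apart do the two zeros lie? Counted from the complex of the two partners the barrier in electronic energy at B3LYP-D3(BJ)/def2-SVP in the gas phase is 10.8 kcal/mol higher than counted from the separated molecules. Keep basis-set superposition in mind: with a double-zeta basis, partners that sit close use each other's basis functions, so the complex and the saddle point both come out a few kcal/mol too low relative to the separated molecules.

Where does the step lead?

The path has a reaction energy that comes to -3.7 kcal/mol between the minima at the two ends of the path, in electronic energy at B3LYP-D3(BJ)/def2-SVP in the gas phase.

The step shows a reaction energy that comes to -9.2 kcal/mol between the minima at the two ends of the path, in electronic energy at ωB97M-V/def2-TZVP//B3LYP-D3(BJ)/def2-SVP in the gas phase.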